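What changes between the two sides of this step, and what does the calculation give for it?

Start from the groups at the reacting atoms in the step as drawn: `CO[B:4](OC)[CH2:9]/[CH:7]=[CH:8]\C.FC[CH:6]=[O:3]>>CO[B:4](OC)[O:3][C@H:6](CF)[C@H:8](C)[CH:7]=[CH2:9]`.

The step drawn here, read from left to right, is an allylboration of an aldehyde.

Two molecules stand on the left. One is a boron compound in which B4 carries two methoxy groups and is bonded to the methylene carbon C9. C9 is joined to C7, and C7 is joined to C8 by a carbon-carbon double bond. C8 bears a methyl group, drawn on the same side of that double bond as C9. The other molecule is fluoroacetaldehyde. Its carbonyl carbon C6 is double-bonded to O3 and carries a fluoromethyl group, which puts the fluorine on the carbon next to C6.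

One molecule stands on the right, a borate ester. C8-C6 is a new bond, and it joins the two carbon frameworks. B4-O3 is the other new bond, and C9-B4 breaks. O3-C6 drops to a single bond, and C8-C7 drops to a single bond as well. C7-C9 rises to a double bond, which leaves a vinyl group on C8. C6 and C8 are drawn in the product as stereocentres, each with a fixed configuration.

The two reaction energies told here are taken between the separate, relaxed molecules of the two sides, as the product side's energy less the reactant side's; the class is one in which two molecules become one; the level is B3LYP-D3(BJ)/def2-SVP in the gas phase, for geometries and harmonic frequencies too.

This step's reaction energy is -48.4 kcal/mol in electronic energy and -44.0 kcal/mol with zero-point energy: a correction of +4.4 kcal/mol.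

The correction is a change in zero-point energy, the energy that every vibration keeps even at absolute zero: one molecule made from two has more vibrations than the two had together.

For the 22,029 computed steps of whatever class in which two molecules become one, the largest with 28 non-hydrogen atoms, around a median of +4.5 kcal/mol, four in five of the corrections lie from +3.4 kcal/mol to +5.6 kcal/mol; where no class is known, add 4.5 kcal/mol to the electronic reaction energy and keep a margin of 1.1 kcal/mol. That count is mostly of cycloadditions, though, and a whole class of any kind can lie outside its margin.

In this class by itself 98 steps are counted: a median correction of +4.0 kcal/mol, with four in five from +3.3 kcal/mol to +4.6 kcal/mol; the step told here stands inside that range.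

The class's rule gives a further step's reaction energy with zero-point energy as its electronic reaction energy plus 4.0 kcal/mol, give or take 0.7 kcal/mol, as far as that range reaches from the median; such a margin covers the correction alone and says nothing of how accurate either reaction energy is.

For this step the coarser estimate is -43.9 kcal/mol, the computed value -44.0 kcal/mol: 0.1 kcal/mol away, inside the coarser rule's margin of 1.1 kcal/mol.

With the class known, -48.4 kcal/mol plus 4.0 kcal/mol comes to -44.4 kcal/mol, which leaves 0.4 kcal/mol to the computed -44.0 kcal/mol, inside the class's margin of 0.7 kcal/mol; the nearer estimate is the coarser one.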